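Look at what sits on the reacting atoms in `[CH2:1]=[S+:3][O-:6].C/[CH:5]=[CH:9]\c1cccc(C#N)c1>>C[C@@H:5]1[O:6][S:3][CH2:1][C@@H:9]1c1cccc(C#N)c1`. As drawn, from left to right, this step is a 1,3-dipolar cycloaddition of a sulfine (a thiocarbonyl oxide) to an alkene. In the sulfine, C1 is a methylene end with two hydrogens on it, doubly bonded to S3. S3 carries the formal positive charge, and O6, on the other side of S3, carries the formal negative charge. In the alkene, C5 carries a methyl group and one hydrogen, while C9 carries one hydrogen and a phenyl ring with a cyano group in the meta position. The methyl group and the ring stand cis across the double bond as drawn. Two new bonds form: C1-C9 joins the methylene end of the sulfine to the ring-bearing carbon, and O6-C5 joins the oxygen to the methyl-bearing carbon. C1-S3 drops to a single bond, and C9-C5 drops to a single bond. The formal charges on S3 and O6 are gone in the product, a saturated five-membered ring in which sulfur lies between O6 and C1. C5 and C9 are drawn there as stereocentres. One level serves throughout, B3LYP-D3(BJ)/def2-SVP, and the energies are electronic; every structure stays as optimised in the gas phase; a solvent model changes the energy alone; the zero of every barrier is the separated molecules. This step's barrier is 8.5 kcal/mol in the gas phase and 9.5 kcal/mol in a conductor-like polarizable continuum model of toluene, a shift of +1.0 kcal/mol with the change of medium. Taking the 492 counted steps of the class together, the shifts centre on a median of +1.3 kcal/mol, with eight of ten inside +0.7 kcal/mol to +1.9 kcal/mol; this step, itself counted, lies within that span. When a further step of the class is taken up, the estimate of the barrier in the conductor-like model of toluene is the value in the gas phase plus 1.3 kcal/mol; the margin on that is 0.6 kcal/mol, the farthest that the span runs from its median; no error of a continuum model is in that margin, only the spread of the shift. On the present step 8.5 kcal/mol plus 1.3 kcal/mol comes out at 9.8 kcal/mol; in the conductor-like model of toluene the calculation finds 9.5 kcal/mol; the two lie 0.3 kcal/mol apart, inside the margin; had nothing been added, 1.0 kcal/mol would lie between the two. The def2-SVP basis is too small for the bonds of oxidised sulfur. This step's gas-phase barrier is better taken from ωB97M-V/def2-TZVP, which on the same geometries gives 19.7 kcal/mol.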